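`CC(C)[C:8]([O:1][CH2:2][CH:6]=[CH2:7])=[S:9]>>CC(C)[C:8](=[O:1])[S:9][CH2:7][CH:6]=[CH2:2]` is the isopropyl member, and `c1coc([C:8]([O:1][CH2:2][CH:6]=[CH2:7])=[S:9])c1>>c1coc([C:8](=[O:1])[S:9][CH2:7][CH:6]=[CH2:2])c1` is the 2-furyl member.

One class holds both reactions shown: taken from left to right as drawn, either one is a [3,3] rearrangement of an O-allylic thiono compound to the S-allylic thiolo compound, drawn as one step.

The one change from member to member is the group on C8: an isopropyl group in the isopropyl member, a 2-furyl group in the 2-furyl member. The left-hand side of each reaction is the thiono compound: C8 carries S9 by a double bond and O1 by a single bond, and O1 holds an allyl unit through its methylene carbon C2, with C6 in the middle and C7 as the terminal alkene carbon. The right-hand side is the thiolo compound: C8 carries O1 by a double bond and S9 by a single bond, and the allyl unit sits on S9 through C7, with C2 as the terminal alkene carbon. For both members, a new bond S9-C7 forms and O1-C2 is lost. C8-O1 rises to a double bond and S9-C8 drops to a single bond. C2-C6 rises to a double bond and C6-C7 drops to a single bond. On both sides of both reactions, the changed group is bonded directly to C8, itself an atom whose bonds change: through its central carbon in the isopropyl member, and through the ring carbon next to the ring oxygen in the 2-furyl member.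

Only the kind of energy changes; level and medium stay B3LYP-D3(BJ)/def2-SVP and the gas phase; right-hand side less left-hand side, taken between the reactant and the product, each at its lowest located minimum: that is either member's reaction energy; lower means more negative or less positive, and a lower member is named only where the two differ by more than 1.0 kcal/mol; the same structures, optimised at B3LYP-D3(BJ)/def2-SVP, are used for both kinds of energy, and the harmonic frequencies come from that level; each free energy is that of ideal gases at 1 atm and 298.15 K.

The isopropyl member's reaction energy in electronic energy amounts to -12.3 kcal/mol, the 2-furyl member's to -10.2 kcal/mol: a difference of 2.1 kcal/mol, and the isopropyl member lies lower.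

In free energy the reaction energy of the isopropyl member is -13.9 kcal/mol and that of the 2-furyl member -11.1 kcal/mol: a difference of 2.8 kcal/mol, and the isopropyl member lies lower.

The 2-furyl member's reaction energy less the isopropyl member's equals the energy of an exchange on paper, in which the 2-furyl member's reaction runs forwards and the isopropyl member's backwards.

As the kind of energy changes, the isopropyl member's reaction energy shifts by -1.6 kcal/mol, the 2-furyl member's by -0.9 kcal/mol; with its sign, the difference is +2.1 kcal/mol before and +2.8 kcal/mol after the change, 0.7 kcal/mol apart.

In this class, where 155 pairs of 135 reactions are counted, a reaction energy shifts by 0.9 kcal/mol in the median, a difference by 0.6 kcal/mol (sizes only); eight in ten differences change by 1.2 kcal/mol at most; a lower member is named in electronic energy in 72 pairs; in free energy that member stays lower in 55, gives way in 1, and the call is too close in 16; this pair was itself counted for the class.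

Given a further pair from this class, the difference in electronic energy serves as the estimate in free energy, to within 1.2 kcal/mol eight times out of ten; the ranking is kept in 55 of 72 ranked pairs; single reaction energies are shifted more, but less than twice as much: 0.9 kcal/mol against 0.6 kcal/mol in the median; agreement between the two settings is counted; the accuracy of the harmonic treatment is a separate matter.

This pair's own difference changes by 0.7 kcal/mol between the two settings, within the rule's 1.2 kcal/mol; the isopropyl member stays the lower member, in electronic energy and in free energy.

How often such an estimate holds was counted on some computed cases of the class; for further cases it may hold less often.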